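`CS[C:7](=[S:2])[O:8][CH2:5]/[CH:1]=[CH:9]/CC(C)C`

A methylthio group and a thione sulfur, S2, sit on C7 of `CS[C:7](=[S:2])[O:8][CH2:5]/[CH:1]=[CH:9]/CC(C)C`, whose O8 carries the methylene carbon C5; next to C5 stands C1, joined by a double bond, drawn trans, to C9, and C9 bears an isobutyl group and one hydrogen. The product as drawn is `CS[C:7]([S:2][C@H:9](CC(C)C)[CH:1]=[CH2:5])=[O:8]`. As drawn, from left to right, this step is a [3,3] rearrangement of an O-allylic thiono compound to the S-allylic thiolo compound, drawn as one step. Both molecules are dithiocarbonate esters. The new bond S2-C9 forms at the carbon that bears the isobutyl group, and O8-C5 breaks at the methylene end of the allylic unit. S2-C7 drops to a single bond, and C7-O8 rises to a double bond, which makes O8 a carbonyl oxygen. Within the three-carbon unit, C1-C9 drops to a single bond and C5-C1 rises to a double bond, leaving C5 as the terminal methylene of a vinyl group on C9. In the product C9 is a stereocentre, drawn with one configuration. At the saddle point S2, C7, O8, C5, C1 and C9 form a ring of six atoms in a boat shape. All barriers rest on electronic energies from B3LYP-D3(BJ)/def2-SVP; each barrier stands above the reactant at its lowest located minimum; every structure stays as optimised in the gas phase; a solvent model changes the energy alone. In the gas phase this step's barrier is 24.5 kcal/mol; in a conductor-like polarizable continuum model of acetonitrile it is 22.1 kcal/mol: a change of -2.4 kcal/mol. Taking the 367 counted steps of the class together, a median shift of -1.6 kcal/mol is found, and a span of -2.5 kcal/mol to -0.5 kcal/mol for eight of ten; this step, itself counted, lies within that span. As for a further step of this class, the barrier in the conductor-like model of acetonitrile is estimated as the one in the gas phase less 1.6 kcal/mol; that estimate has a margin of 1.1 kcal/mol, the farthest that the span runs from its median; such a margin leaves the continuum model's own error aside; with 1.1 kcal/mol of margin on 1.6 kcal/mol, eight cases of ten share the sign of the shift, while its size runs from -2.5 kcal/mol to -0.5 kcal/mol. With this step's own numbers the rule reads 24.5 kcal/mol less 1.6 kcal/mol, or 22.9 kcal/mol; the calculation in the conductor-like model of acetonitrile gives 22.1 kcal/mol; the gap, 0.8 kcal/mol, lies inside the margin; without the 1.6 kcal/mol of the rule the gap is 2.4 kcal/mol.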